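What sits on the reacting atoms? In `FC(F)(F)[c:1]1[n:2][n:3][n:9](C2CC2)[n:6]1` the trifluoromethyl group stands on C1 and the cyclopropyl group on N9, and the ring has five atoms: one carbon and four nitrogens. N6 lies between C1 and N9, while N2 and N3 form the other side of the ring. The step as drawn is `FC(F)(F)[c:1]1[n:2][n:3][n:9](C2CC2)[n:6]1>>FC(F)(F)[C:1]#[N+:6][N-:9]C1CC1.[N:2]#[N:3]`.

The step drawn here, read from left to right, is a loss of dinitrogen from a 2,5-disubstituted tetrazole to a nitrile imine.

The drawing settles some things. C1-N2 and N9-N3 break, and N2 and N3 leave as dinitrogen. The drawn product has a triple bond at C1-N6, a formal positive charge on N6 and a formal negative charge on N9. The drawing gives no energies, so what could be expected from it? The forecaster reasoned that the ring would give up its stabilisation on the way to a high-energy nitrile imine. The forecaster judged that the trifluoromethyl group should raise the barrier a little and that the cyclopropyl group should lower it slightly, so that the two effects would nearly cancel. The barrier should then lie close to that of a generic tetrazole of this class. The forecaster argued that the lost ring stabilisation and the reactive product should outweigh the new nitrogen-nitrogen triple bond, and that the step should be moderately uphill in electronic energy.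

Before any number, what does the word barrier mean here? Unless something else is named, an energy here is an electronic energy at ωB97M-V/def2-TZVP on geometries from B3LYP-D3(BJ)/def2-SVP in the gas phase, and a barrier is counted from the reactant at its lowest located minimum. The calculation finds a barrier of 51.6 kcal/mol in electronic energy above the reactant at its lowest located minimum at ωB97M-V/def2-TZVP//B3LYP-D3(BJ)/def2-SVP in the gas phase. On this height, the blind forecast of 39.0 kcal/mol for the barrier in electronic energy above the reactant at its lowest located minimum at ωB97M-V/def2-TZVP//B3LYP-D3(BJ)/def2-SVP in the gas phase was 12.6 kcal/mol too low.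

Is that the only figure one can quote for this saddle point? Zero-point energy brings the first alternative, a barrier of 47.9 kcal/mol in electronic energy with zero-point energy above the reactant at its lowest located minimum at ωB97M-V/def2-TZVP//B3LYP-D3(BJ)/def2-SVP in the gas phase. For enthalpy, the value is a barrier of 48.6 kcal/mol in enthalpy above the reactant at its lowest located minimum at ωB97M-V/def2-TZVP//B3LYP-D3(BJ)/def2-SVP in the gas phase.

The free energy of activation is the free energy of the saddle point minus that of the reactant, the quantity that enters a rate expression. The computed figure is a barrier of 47.5 kcal/mol in free energy (harmonic, 1 atm) above the reactant at its lowest located minimum at ωB97M-V/def2-TZVP//B3LYP-D3(BJ)/def2-SVP in the gas phase. The same question put to the geometry's own level has this reply: going from electronic energy to free energy (harmonic, 1 atm) at B3LYP-D3(BJ)/def2-SVP in the gas phase lowers the barrier, counted from the reactant at its lowest located minimum, by 4.0 kcal/mol.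

What does the handling of the low modes do? That variant stands at a barrier of 47.5 kcal/mol in free energy (low modes after Grimme, 1 atm) above the reactant at its lowest located minimum at ωB97M-V/def2-TZVP//B3LYP-D3(BJ)/def2-SVP in the gas phase. And the standard state? The harmonic treatment then has a barrier of 47.5 kcal/mol in free energy (harmonic, 1 M) above the reactant at its lowest located minimum at ωB97M-V/def2-TZVP//B3LYP-D3(BJ)/def2-SVP in the gas phase. The low-mode treatment has a barrier of 47.5 kcal/mol in free energy (low modes after Grimme, 1 M) above the reactant at its lowest located minimum at ωB97M-V/def2-TZVP//B3LYP-D3(BJ)/def2-SVP in the gas phase.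

A sceptic also asks how much rests on the choice of method. With the geometries kept, the barrier in electronic energy above the reactant at its lowest located minimum in the gas phase, always with the saddle point and the minima on both sides as optimised at B3LYP-D3(BJ)/def2-SVP, comes to 43.9 kcal/mol at B3LYP-D3(BJ)/def2-SVP, 43.3 kcal/mol at B3LYP/6-31G(d), 53.5 kcal/mol at M06-2X/6-31G(d), 55.0 kcal/mol at ωB97X-D/def2-SVP and 51.6 kcal/mol at ωB97M-V/def2-TZVP. How far does each method stand from the one that made the geometries?

Going from B3LYP-D3(BJ)/def2-SVP to B3LYP/6-31G(d)//B3LYP-D3(BJ)/def2-SVP, in electronic energy in the gas phase, moves the barrier, counted from the reactant at its lowest located minimum, by 0.6 kcal/mol, which counts as about the same. Going from B3LYP-D3(BJ)/def2-SVP to M06-2X/6-31G(d)//B3LYP-D3(BJ)/def2-SVP, in electronic energy in the gas phase, raises the barrier, counted from the reactant at its lowest located minimum, by 9.6 kcal/mol. Going from B3LYP-D3(BJ)/def2-SVP to ωB97X-D/def2-SVP//B3LYP-D3(BJ)/def2-SVP, in electronic energy in the gas phase, raises the barrier, counted from the reactant at its lowest located minimum, by 11.2 kcal/mol.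

Where does the step lead? The path closes with a reaction energy in electronic energy between the minima at the two ends of the path at ωB97M-V/def2-TZVP//B3LYP-D3(BJ)/def2-SVP in the gas phase that comes to 24.2 kcal/mol. A second figure is a reaction energy in electronic energy between the minima at the two ends of the path at B3LYP-D3(BJ)/def2-SVP in the gas phase that comes to 22.6 kcal/mol. A third figure is a reaction energy in electronic energy between the separate, relaxed molecules of the two sides at ωB97M-V/def2-TZVP//B3LYP-D3(BJ)/def2-SVP in the gas phase that comes to 25.4 kcal/mol. The blind forecast of 12.0 kcal/mol for the reaction energy in electronic energy between the separate, relaxed molecules of the two sides at ωB97M-V/def2-TZVP//B3LYP-D3(BJ)/def2-SVP in the gas phase was 13.4 kcal/mol too low.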